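How far along its path does the saddle point of this step lie, and where does that stand among steps of its kind: `CC(C)[N-:3]/[N+:7](C)=[N:5]/C.FC(F)(F)[C:8]#[CH:2]>>CC(C)[N:3]1[N:7](C)[N:5](C)[C:8](C(F)(F)F)=[CH:2]1`?

Two bonds have to be made: N5-C8 and N3-C2. As drawn, N5-N7 drops to a single bond and C8-C2 drops to a double bond, while N7-N3 is drawn as a single bond on both sides.

As drawn, from left to right, this step is a 1,3-dipolar cycloaddition of an azimine to an alkyne.

Take the azimine. It is an open chain of three nitrogens, N3, N7 and N5, with N7 in the middle. N3 carries the formal negative charge and an isopropyl group, and a single bond joins it to N7. N7 carries the formal positive charge and a methyl group, and a double bond joins it to N5. N5 stands at the other end of the chain and carries a methyl group of its own. So each of the three nitrogens bears one carbon group, and the two ends of the chain are the atoms that take up the new bonds.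

Now the alkyne. C8 and C2 are the two carbons of its triple bond. C8 bears the trifluoromethyl group, and C2 bears one hydrogen. The new bonds pair the ends in one way: N5, with its methyl group, is joined to C8, the carbon with the trifluoromethyl group, and N3, with its isopropyl group, is joined to C2, the carbon with the hydrogen. At the saddle point the reacting atoms N3, N7, N5, C8 and C2 form a ring of five atoms.

In the product every group stays on the atom that bore it. N3 is bonded to the isopropyl group, N7 and C2. N7 is bonded to N3, N5 and its methyl group. N5 is bonded to N7, C8 and its methyl group. All three nitrogens are drawn neutral, each with three single bonds. C8 keeps the trifluoromethyl group and C2 keeps the hydrogen, and a double bond joins these two carbons in the closed ring.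

The path from the saddle point was followed down to both ends. How far have N5-C8 and N3-C2 come at that point?

Counted from the complex of the two partners, the energies are electronic, at B3LYP-D3(BJ)/def2-SVP in the gas phase; how far a bond has come is measured by the share made of its change in Wiberg bond order from end to end of the path. The barrier comes to 12.5 kcal/mol, the reaction energy to -59.8 kcal/mol. At the saddle point N5-C8 measures 2.24 Å (bond order 0.28) and N3-C2 measures 2.09 Å (bond order 0.36). The 158 steps of its class, computed alike, have a median of 30% for how far the two forming bonds have come at the saddle point, and eight of ten lie between 28% and 32%; here it is 29% on the mean: this step lies at the lower edge of that span, within a point of its end. Up to a reaction energy of -51.5 kcal/mol, their median, these steps make up the more downhill half, with saddle points at a median of 29%; the other half at 30%: within a point of each other: in this class the two halves do not part; this step is of the more downhill half. Three classes, computed alike and ordered by their median reaction energies, each with that median and, behind it, the median of how far the bonds have come at its saddle points: this step's class, 158 steps: -51.5 kcal/mol, 30%; a 1,3-dipolar cycloaddition of a sulfine (a thiocarbonyl oxide) to an alkene, 299 steps: -30.6 kcal/mol, 37%; a [1,5]-sigmatropic hydrogen shift, 508 steps: -3.4 kcal/mol, 49%. In this step's class the bonds have come within 2 points of the class's median in eight of ten or more of the steps: so much to allow for on a next step of the class. At the more reliable ωB97M-V/def2-TZVP the median reaction energy for the 1,3-dipolar cycloaddition of a sulfine to an alkene would be about -27 kcal/mol in place of -30.6 kcal/mol.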